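`C[C:7](=O)[C:5](C)(C)/[C:4](N)=[N:1]/O`

An acetyl group and two methyl groups sit on C5 of the starting molecule, and next door C4 carries an amino group and a double bond to N1, which bears a hydroxyl group. The step as drawn is `C[C:7](=O)[C:5](C)(C)/[C:4](N)=[N:1]/O>>C[C:7](=O)[N:1](O)[C:4](N)=[C:5](C)C`. Its class: steps of two public data sets, computed anew, in which bonds between the same elements form, break and change their order in the same pattern.

Reading the starting molecule `C[C:7](=O)[C:5](C)(C)/[C:4](N)=[N:1]/O` as a chemist planning a route, I see a ketone carbonyl at C7, with its methyl group and its oxygen, tied to the rest of the molecule through C5. C5 has four carbon neighbours: C7, C4 and the two methyl carbons. It bears no hydrogen. C4 has three neighbours: C5, N1 and the amino nitrogen. N1 has two: C4 and the hydroxyl oxygen. There is no reagent and no catalyst in the drawing, and neither structure carries a formal charge: one neutral molecule turns into an isomer of itself.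

The acetyl group changes its home. C5-C7 breaks and C7-N1 forms, so C7 keeps its methyl group and its oxygen and swaps one neighbour for another. C5-C4 rises to a double bond. C4-N1 drops to a single bond. At the saddle point the reacting atoms C7, C5, C4 and N1 form a ring of four atoms. New in the product `C[C:7](=O)[N:1](O)[C:4](N)=[C:5](C)C` is the acetyl group on N1, which now also bears the hydroxyl group and C4, while C4 holds its amino group and a double bond to C5, and C5 bears the two methyl groups.

The geometries come from B3LYP-D3(BJ)/def2-SVP; the barriers, electronic energies in the gas phase, count from the minimum at the reactant end of the path. +0.1 kcal/mol: by so much this step's barrier moves from M06-2X/def2-TZVP, 46.6 kcal/mol, to ωB97M-V/def2-TZVP, 46.7 kcal/mol. For that change the class's median is -0.1 kcal/mol over 282 steps computed alike; eight of ten lie between -0.8 kcal/mol and +1.0 kcal/mol; this step lies inside that span. Between M06-2X/def2-TZVP and ωB97M-V/def2-TZVP the class's median move is small, -0.1 kcal/mol: on a next step of this class computed alike it is the allowance that counts: 1.1 kcal/mol around the barrier at M06-2X/def2-TZVP with the median added, as in eight of ten or more of these steps. For this step the sum is 46.5 kcal/mol and the barrier at ωB97M-V/def2-TZVP 46.7 kcal/mol: 0.2 kcal/mol apart, within the allowance; taken as it is, the barrier at M06-2X/def2-TZVP misses that at ωB97M-V/def2-TZVP by 0.1 kcal/mol; this step is one of the 282 steps counted.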